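Take the ring of five atoms in which the bonds change, and take it straight from the drawing: `C[CH:4]=[N+:5]=[N-:8].C[C:1]#[C:3]C1OCCO1>>C[C@@H:4]1[N:5]=[N:8][C:1](C)=[C:3]1C1OCCO1`. As drawn, from left to right, this step is a 1,3-dipolar cycloaddition of a diazo compound to an alkyne. Which atoms make up that ring? C4, N5 and N8 are the chain of the diazo unit, with N5 in the middle, and C1 and C3 are the two alkyne carbons. C1 and C4 each carry a methyl group, and C3 carries the ring with two oxygens. Now compare the two sides. C4-C3 forms, N8-C1 forms, C4-N5 drops to a single bond and C3-C1 drops to a double bond.

So how high is the barrier, and what do you mean by "the barrier"? Does the number move when you change the kind of energy? Does it move when you change the level of theory on the same geometries?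

You need a convention for a start: unless the sentence names something else, read every energy as electronic energy at ωB97M-V/def2-TZVP on geometries from B3LYP-D3(BJ)/def2-SVP in the gas phase and every barrier as measured from the complex of the two partners. Where does the saddle point stand, then? The calculation gives an 18.0 kcal/mol barrier at ωB97M-V/def2-TZVP//B3LYP-D3(BJ)/def2-SVP in the gas phase, in electronic energy, above the complex of the two partners.

Now walk through the kinds of energy. Zero-point energy is the vibrational energy that a molecule keeps even in its lowest vibrational state. Put it in and you have an 18.1 kcal/mol barrier at ωB97M-V/def2-TZVP//B3LYP-D3(BJ)/def2-SVP in the gas phase, in electronic energy with zero-point energy, above the complex of the two partners. Seen as a shift, the barrier, counted from the complex of the two partners, moves by 0.1 kcal/mol when electronic energy with zero-point energy takes the place of electronic energy at B3LYP-D3(BJ)/def2-SVP in the gas phase: the two values count as about the same. What about enthalpy? Here you find a 17.1 kcal/mol barrier at ωB97M-V/def2-TZVP//B3LYP-D3(BJ)/def2-SVP in the gas phase, in enthalpy, above the complex of the two partners. As a shift, the barrier, counted from the complex of the two partners, moves by 0.9 kcal/mol when enthalpy takes the place of electronic energy at B3LYP-D3(BJ)/def2-SVP in the gas phase: the two values count as about the same.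

And free energy? The computed value is a 20.2 kcal/mol barrier at ωB97M-V/def2-TZVP//B3LYP-D3(BJ)/def2-SVP in the gas phase, in free energy (harmonic, 1 atm), above the complex of the two partners. As a shift, the barrier, counted from the complex of the two partners, rises by 2.2 kcal/mol when free energy (harmonic, 1 atm) takes the place of electronic energy at B3LYP-D3(BJ)/def2-SVP in the gas phase. Change the treatment of the low modes and you arrive at a 19.5 kcal/mol barrier at ωB97M-V/def2-TZVP//B3LYP-D3(BJ)/def2-SVP in the gas phase, in free energy (low modes after Grimme, 1 atm), above the complex of the two partners. As a shift, the barrier, counted from the complex of the two partners, rises by 1.5 kcal/mol when free energy (low modes after Grimme, 1 atm) takes the place of electronic energy at B3LYP-D3(BJ)/def2-SVP in the gas phase. Does the standard state matter? Switch it and you read off a 20.2 kcal/mol barrier at ωB97M-V/def2-TZVP//B3LYP-D3(BJ)/def2-SVP in the gas phase, in free energy (harmonic, 1 M), above the complex of the two partners. With the low modes treated as before, you have a 19.5 kcal/mol barrier at ωB97M-V/def2-TZVP//B3LYP-D3(BJ)/def2-SVP in the gas phase, in free energy (low modes after Grimme, 1 M), above the complex of the two partners.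

Now hold the geometries still and change the level. On the geometries optimised at B3LYP-D3(BJ)/def2-SVP, the saddle point's and those of the minima on both sides, the barrier in electronic energy above the complex of the two partners in the gas phase comes to 17.3 kcal/mol at B3LYP-D3(BJ)/def2-SVP, 17.6 kcal/mol at B3LYP-D3(BJ)/def2-TZVP, 19.1 kcal/mol at M06-2X/def2-TZVP, 19.1 kcal/mol at ωB97X-D/6-311+G(d,p) and 18.0 kcal/mol at ωB97M-V/def2-TZVP. How large is each shift against the level of the geometries? For a start, going from B3LYP-D3(BJ)/def2-SVP to B3LYP-D3(BJ)/def2-TZVP//B3LYP-D3(BJ)/def2-SVP, in electronic energy in the gas phase, moves the barrier, counted from the complex of the two partners, by 0.3 kcal/mol: the two values count as about the same. Next, going from B3LYP-D3(BJ)/def2-SVP to M06-2X/def2-TZVP//B3LYP-D3(BJ)/def2-SVP, in electronic energy in the gas phase, raises the barrier, counted from the complex of the two partners, by 1.8 kcal/mol. For the third comparison, going from B3LYP-D3(BJ)/def2-SVP to ωB97X-D/6-311+G(d,p)//B3LYP-D3(BJ)/def2-SVP, in electronic energy in the gas phase, raises the barrier, counted from the complex of the two partners, by 1.8 kcal/mol.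

Where does the step lead? The step has a -50.4 kcal/mol reaction energy at B3LYP-D3(BJ)/def2-SVP in the gas phase, in electronic energy, between the minima at the two ends of the path. It closes with a -55.8 kcal/mol reaction energy at ωB97M-V/def2-TZVP//B3LYP-D3(BJ)/def2-SVP in the gas phase, in electronic energy, between the minima at the two ends of the path.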